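What can be read with no calculation at all? The drawing: `CC[C:5]#[N+:3][CH-:4]/[C:8](C)=[N:2]/c1cccnc1>>CC[c:5]1[n:3][cH:4][c:8](C)[n:2]1-c1cccnc1`. C5 carries an ethyl group and is triply bonded to N3, which bears the formal positive charge. N3 is joined to C4, a carbon with one hydrogen and the formal negative charge. C4 is joined to C8, which carries a methyl group and is double-bonded to N2, and N2 carries a pyridine ring. C5 and N2 stand at the two ends of this chain. One new bond is needed: C5-N2 forms. As the product is drawn, C4-C8 rises to a double bond, C5-N3 drops to a double bond and C8-N2 drops to a single bond. The product holds a five-membered ring.

The step drawn here, read from left to right, is a ring closure of a C-imidoyl nitrile ylide to an imidazole.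

What has to be known now? How high is the barrier of this closure? Is there one number for it, or several? And where does the step end?

A number is worth nothing until its terms are named: what follows is electronic energy at ωB97M-V/def2-TZVP on geometries from B3LYP-D3(BJ)/def2-SVP in the gas phase, with each barrier counted from the reactant at its lowest located minimum, wherever nothing else is named. How high, then, is the saddle point? The calculation finds a barrier of 0.7 kcal/mol at ωB97M-V/def2-TZVP//B3LYP-D3(BJ)/def2-SVP in the gas phase, in electronic energy, above the reactant at its lowest located minimum.

Is that figure the whole answer? It leaves the vibrations of the molecule out of account. Zero-point energy is the vibrational energy that a molecule retains even at absolute zero. With that term included, the climb comes out as a barrier of 0.5 kcal/mol at ωB97M-V/def2-TZVP//B3LYP-D3(BJ)/def2-SVP in the gas phase, in electronic energy with zero-point energy, above the reactant at its lowest located minimum.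

What does the next kind of energy say? For enthalpy, the computed figure is a barrier of 0.0 kcal/mol at ωB97M-V/def2-TZVP//B3LYP-D3(BJ)/def2-SVP in the gas phase, in enthalpy, above the reactant at its lowest located minimum. Free energy is the next thing to check, and there the climb stands at a barrier of 1.6 kcal/mol at ωB97M-V/def2-TZVP//B3LYP-D3(BJ)/def2-SVP in the gas phase, in free energy (harmonic, 1 atm), above the reactant at its lowest located minimum.

Does this change of kind move the barrier at the geometry level too? The barrier, counted from the reactant at its lowest located minimum, moves by 0.9 kcal/mol when free energy (harmonic, 1 atm) takes the place of electronic energy at B3LYP-D3(BJ)/def2-SVP in the gas phase: the two values count as about the same.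

What of the low modes, which a sceptic has to ask about separately? Their treatment brings a barrier of 1.2 kcal/mol at ωB97M-V/def2-TZVP//B3LYP-D3(BJ)/def2-SVP in the gas phase, in free energy (low modes after Grimme, 1 atm), above the reactant at its lowest located minimum.

And does the standard state matter? One choice of it yields a barrier of 1.6 kcal/mol at ωB97M-V/def2-TZVP//B3LYP-D3(BJ)/def2-SVP in the gas phase, in free energy (harmonic, 1 M), above the reactant at its lowest located minimum. For the treated low modes, the same choice brings a barrier of 1.2 kcal/mol at ωB97M-V/def2-TZVP//B3LYP-D3(BJ)/def2-SVP in the gas phase, in free energy (low modes after Grimme, 1 M), above the reactant at its lowest located minimum.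

One question remains open: where does the closure lead, once the ring stands? The closure has a -61.8 kcal/mol reaction energy at ωB97M-V/def2-TZVP//B3LYP-D3(BJ)/def2-SVP in the gas phase, in electronic energy, between the minima at the two ends of the path. The step shows a -54.2 kcal/mol reaction energy at B3LYP-D3(BJ)/def2-SVP in the gas phase, in electronic energy, between the minima at the two ends of the path.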